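`CC[N+:8](=[CH2:9])[O-:1].O=C1OC[CH:3]=[CH:4]1`

Two new bonds have to be made: C9-C4 forms and O1-C3 forms. The partners are `CC[N+:8](=[CH2:9])[O-:1]`, which carries a formal positive charge on N8 and a formal negative charge on O1, and `O=C1OC[CH:3]=[CH:4]1`, a five-membered ring holding the C4-C3 double bond. In the drawn structures C9-N8 drops to a single bond and C4-C3 drops to a single bond. The product `CC[N:8]1[CH2:9][C@@H:4]2C(=O)OC[C@@H:3]2[O:1]1` has a new five-membered ring joined to the old one along C4-C3. At the transition state the reacting atoms form a ring of five atoms, and the approach is exo.

How high is the saddle point of this step? And how does the answer depend on what is being counted? For the convention, the level is ωB97M-V/def2-TZVP//B3LYP-D3(BJ)/def2-SVP in the gas phase and the energies are given in electronic energy, unless something else is named; a barrier is counted from the separated molecules.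

On those terms the calculation finds a 7.6 kcal/mol barrier in electronic energy above the separated molecules at ωB97M-V/def2-TZVP//B3LYP-D3(BJ)/def2-SVP in the gas phase. That is the bare electronic number, and the other kinds of energy are taken in turn. With the vibrational ground level included, the result is a 9.2 kcal/mol barrier in electronic energy with zero-point energy above the separated molecules at ωB97M-V/def2-TZVP//B3LYP-D3(BJ)/def2-SVP in the gas phase. The thermal terms lead to an 8.6 kcal/mol barrier in enthalpy above the separated molecules at ωB97M-V/def2-TZVP//B3LYP-D3(BJ)/def2-SVP in the gas phase.

The free energy of activation is the free energy of the saddle point minus that of the starting molecules, and it is the quantity that enters a rate expression. Here it comes out as a 22.0 kcal/mol barrier in free energy (harmonic, 1 atm) above the separated molecules at ωB97M-V/def2-TZVP//B3LYP-D3(BJ)/def2-SVP in the gas phase. At the geometry's own level, going from electronic energy to free energy (harmonic, 1 atm) at B3LYP-D3(BJ)/def2-SVP in the gas phase raises the barrier, counted from the separated molecules, by 14.3 kcal/mol. Changing the standard state leaves a 20.1 kcal/mol barrier in free energy (harmonic, 1 M) above the separated molecules at ωB97M-V/def2-TZVP//B3LYP-D3(BJ)/def2-SVP in the gas phase. Treating the low modes in the other way, the computed value is a 22.4 kcal/mol barrier in free energy (low modes after Grimme, 1 atm) above the separated molecules at ωB97M-V/def2-TZVP//B3LYP-D3(BJ)/def2-SVP in the gas phase. With both changes made, the same saddle point shows a 20.5 kcal/mol barrier in free energy (low modes after Grimme, 1 M) above the separated molecules at ωB97M-V/def2-TZVP//B3LYP-D3(BJ)/def2-SVP in the gas phase.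

What do other levels give for the very same geometries? Side by side, keeping the structures of the saddle point and of the minima on both sides as B3LYP-D3(BJ)/def2-SVP gave them, the barrier in electronic energy above the separated molecules in the gas phase is 3.3 kcal/mol at B3LYP-D3(BJ)/def2-SVP, 10.4 kcal/mol at B3LYP/6-31G(d), 2.9 kcal/mol at B3LYP-D3(BJ)/6-31G(d), 8.3 kcal/mol at M06-2X/def2-TZVP and 7.6 kcal/mol at ωB97M-V/def2-TZVP. Against the geometry's own level, in electronic energy in the gas phase, the change from B3LYP-D3(BJ)/def2-SVP to B3LYP/6-31G(d)//B3LYP-D3(BJ)/def2-SVP raises the barrier, counted from the separated molecules, by 7.1 kcal/mol. Next, in electronic energy in the gas phase, the change from B3LYP-D3(BJ)/def2-SVP to B3LYP-D3(BJ)/6-31G(d)//B3LYP-D3(BJ)/def2-SVP moves the barrier, counted from the separated molecules, by 0.3 kcal/mol, which counts as about the same. Then, in electronic energy in the gas phase, the change from B3LYP-D3(BJ)/def2-SVP to M06-2X/def2-TZVP//B3LYP-D3(BJ)/def2-SVP raises the barrier, counted from the separated molecules, by 5.0 kcal/mol.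

What does a surrounding medium do to the number? For the first medium, going from the gas phase to a conductor-like polarizable continuum model of toluene at B3LYP-D3(BJ)/def2-SVP, in electronic energy, raises the barrier, counted from the separated molecules, by 1.6 kcal/mol. With the other model of it, going from the gas phase to the SMD (solvation model based on density) continuum model of toluene at B3LYP-D3(BJ)/def2-SVP, in electronic energy, raises the barrier, counted from the separated molecules, by 1.6 kcal/mol. For the second medium, going from the gas phase to a conductor-like polarizable continuum model of acetonitrile at B3LYP-D3(BJ)/def2-SVP, in electronic energy, raises the barrier, counted from the separated molecules, by 3.2 kcal/mol. Finally, going from the gas phase to the SMD (solvation model based on density) continuum model of acetonitrile at B3LYP-D3(BJ)/def2-SVP, in electronic energy, raises the barrier, counted from the separated molecules, by 2.6 kcal/mol.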